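Let us put the reactant on the board, `C[Si](C)(C)[C:8](=[CH2:7])/[CH:5]=[CH:3]\[CH3:6]`, and read off what sits where. C8 carries the trimethylsilyl group and is doubly bonded to the terminal methylene carbon C7. C8 is also joined to C5, and C5 is doubly bonded to C3. C3 bears the methyl carbon C6, and one hydrogen on that methyl group is H6. We have a chain of five carbons running from C6 to C7, with the silyl group on an inner position of it.

Now the product, `C[Si](C)(C)/[C:8]([CH3:7])=[CH:5]/[CH:3]=[CH2:6]`. H6 has moved from one end of the chain to the other. H6-C6 breaks and H6-C7 forms. C6-C3 rises to a double bond, and C5-C8 rises to a double bond. C3-C5 drops to a single bond, and C8-C7 drops to a single bond. C7 is now a methyl group on the silyl-bearing carbon, and C6 is a terminal methylene.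

What would one expect from the drawings alone? The forecaster reasoned that the hydrogen would bridge both termini in a six-membered cyclic arrangement. It reasoned that the two bonds to the migrating hydrogen are of the same kind, so both should change together. The forecaster judged reactant and product to be conjugated dienes of like stability, so nothing would push the saddle point toward either end. A single smooth passage was expected. For the height of the climb, the forecaster argued that an open chain would have to bring the methyl hydrogen close to the distant terminus, so the barrier should be high.

We need conventions now: the level is B3LYP-D3(BJ)/def2-SVP in the gas phase and the energies are given in electronic energy, unless something else is named; a barrier is counted from the minimum at the reactant end of the path. Also, the bond orders are of Wiberg's kind, in the IAO basis.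

We follow H6 from the reactant end and stop where it sits between its two carbons. What we want to see there is how long each of its two bonds is. 51% into the stretch of the path in which the bonds change, the electronic energy at B3LYP-D3(BJ)/def2-SVP in the gas phase stands at 32.5 kcal/mol above the minimum at the reactant end of the path; H6-C7 is 1.44 Å long (bond order 0.46), H6-C6 is 1.42 Å long (0.47). Where is the saddle point on this scale? The transition state lies at 51% of the stretch of the path in which the bonds change. On its position, the blind forecast that the transition state would be central holds: judged by how far the bond changes have come, the transition state is central.

How do the two bonds to H6 stand against each other at that point? At the transition state, H6-C6 and H6-C7 are about equally far along. On the sequence, the blind forecast that the two bonds would change together along the path is left without a verdict here.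

Next we look toward the product end, where the interest is in the distance between H6 and its old partner C6. 97% into the stretch of the path in which the bonds change, the electronic energy at B3LYP-D3(BJ)/def2-SVP in the gas phase stands at 14.1 kcal/mol above the minimum at the reactant end of the path; H6-C7 is 1.11 Å long (bond order 0.89), H6-C6 is 2.01 Å long (0.06). On the shape of the passage, the blind forecast that the path would run in one stage holds: the path runs in one stage.

That leaves the height of the climb. The calculation gives a barrier of 32.5 kcal/mol in electronic energy above the minimum at the reactant end of the path at B3LYP-D3(BJ)/def2-SVP in the gas phase. A single point on the same geometry gives a barrier of 37.0 kcal/mol in electronic energy above the minimum at the reactant end of the path at ωB97M-V/def2-TZVP//B3LYP-D3(BJ)/def2-SVP in the gas phase. On the height, the blind forecast of 36.0 kcal/mol for the barrier in electronic energy above the minimum at the reactant end of the path at B3LYP-D3(BJ)/def2-SVP in the gas phase came out 3.5 kcal/mol too high.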